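Look at the two reactants as drawn, `C=C[CH2:1][CH2:6][O:3][C:2](=[S:9])SC` and `CS[C:2](=[S:9])[O:3][CH2:6][CH2:1]C(F)(F)F`. You see the same end in both: C2 carries S9, a sulfur-bound methyl group and O3, and O3 leads to the methylene carbon C6, which is joined to C1. What differs? The group on C1: a vinyl group in the but-3-enyl member, a trifluoromethyl group in the 3,3,3-trifluoropropyl member. Now ask which bonds must change. S9 takes H1 from C1, C6-O3 breaks, C1-C6 and C2-O3 rise to double bonds, and C2-S9 drops to a single bond, through a ring of six atoms. The varied group therefore sits directly on an atom that loses a bond.

What would you expect from those structures alone? The forecaster reasoned that the vinyl group would conjugate with the forming double bond. The forecaster argued that the trifluoromethyl group would withdraw electron density and would destabilise partial positive charge at C6. The forecaster concluded that the but-3-enyl member would have the lower barrier. The forecaster guessed a size for the gap as well.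

Now to the barriers. Energies are given in electronic energy at ωB97M-V/def2-TZVP//B3LYP-D3(BJ)/def2-SVP in the gas phase, unless something else is named, and a barrier is counted from the reactant at its lowest located minimum. The blind forecast that the but-3-enyl member would have the lower barrier holds: the barrier in electronic energy above the reactant at its lowest located minimum at ωB97M-V/def2-TZVP//B3LYP-D3(BJ)/def2-SVP in the gas phase for the 3,3,3-trifluoropropyl member, 46.7 kcal/mol, is higher than that for the but-3-enyl member, 44.3 kcal/mol. The blind forecast of 3.0 kcal/mol for the gap by which the but-3-enyl member would lie below the other, both barriers taken in electronic energy above the reactant at its lowest located minimum at ωB97M-V/def2-TZVP//B3LYP-D3(BJ)/def2-SVP in the gas phase, came out 0.6 kcal/mol too large, which counts as a hit. In the calculation, the barrier in electronic energy above the reactant at its lowest located minimum at ωB97M-V/def2-TZVP//B3LYP-D3(BJ)/def2-SVP in the gas phase of the but-3-enyl member lies 2.4 kcal/mol below that of the 3,3,3-trifluoropropyl member.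

Now you go to the two saddle points. Where do you begin? The group you changed stands on C1, and C1 gives up H1. Bond orders are Wiberg bond orders in the IAO basis, at B3LYP-D3(BJ)/def2-SVP. H1-C1 at the transition state of the but-3-enyl member, 1.26 Å, is shorter than that bond at the transition state of the 3,3,3-trifluoropropyl member, 1.31 Å.

Where does H1 go? It goes to S9. H1-S9 at the transition state of the but-3-enyl member, 1.78 Å, is longer than that bond at the transition state of the 3,3,3-trifluoropropyl member, 1.71 Å. How far has that bond come in bond order? Here, the share of its change in bond order that H1-S9 has made at the transition state of the 3,3,3-trifluoropropyl member, 43%, is larger than that at the transition state of the but-3-enyl member, 36%.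

And the bond to O3, along with the rest? The two members are about the same in the C6-O3 distance, the share of its change in bond order that H1-C1 has made and the share of its change in bond order that C6-O3 has made, all at the transition state. Within one member, C6-O3 is further along than H1-C1 at the transition state of the but-3-enyl member. As for the position along the path, the transition state is central in both members.

Where does each step end? The reaction energy in electronic energy between the separate, relaxed molecules of the two sides at ωB97M-V/def2-TZVP//B3LYP-D3(BJ)/def2-SVP in the gas phase for the but-3-enyl member, 9.2 kcal/mol, is lower than that for the 3,3,3-trifluoropropyl member, 14.3 kcal/mol. Alongside the barriers you have already met, the barrier in electronic energy above the reactant at its lowest located minimum at B3LYP-D3(BJ)/def2-SVP in the gas phase for the 3,3,3-trifluoropropyl member, 41.1 kcal/mol, is higher than that for the but-3-enyl member, 38.3 kcal/mol.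

Does the H1-S9 distance at the transition state go along with the barrier in this pair?

In this pair the lower barrier in electronic energy above the reactant at its lowest located minimum at ωB97M-V/def2-TZVP//B3LYP-D3(BJ)/def2-SVP in the gas phase goes with the longer H1-S9 distance at the transition state.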